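`CCC(=O)C(C)(C)[c:3]1[n:8][s:2][c:9](=O)[o:6]1>>CCC(=O)C(C)(C)[C:3]#[N+:8][S-:2].O=[C:9]=[O:6]`

`COC(=O)C(C)(C)[c:3]1[n:8][s:2][c:9](=O)[o:6]1>>COC(=O)C(C)(C)[C:3]#[N+:8][S-:2].O=[C:9]=[O:6]`

Read from left to right, both reactions drawn here are of one class: each is a loss of carbon dioxide from a 1,3,4-oxathiazol-2-one to a nitrile sulfide.

The single change between the two structures is one group: the propanoyl member carries a propanoyl group where the methoxycarbonyl member carries a methoxycarbonyl group. In the propanoyl member, the carbonyl carbon of that group bears an ethyl chain; in the methoxycarbonyl member, it bears a methoxy oxygen. Each molecule is otherwise the same: a five-membered ring of C3, N8, S2, C9 and O6, with a carbonyl oxygen outside the ring on C9. C3 carries a quaternary carbon with two methyl groups, and the changed group stands on that quaternary carbon. The changed group therefore sits on the atom next to C3, an atom that loses a bond; the group itself is no part of the ring, and none of its bonds changes. Two bonds break in both reactions, C3-O6 and S2-C9, and no new bond forms. The ring opens at both places, and C9, O6 and the outer oxygen leave as carbon dioxide, in which C9-O6 rises to a double bond. The other product keeps the quaternary carbon and the changed group on a chain of C3, N8 and S2: C3-N8 is drawn as a triple bond, N8 carries a positive formal charge and S2 a negative one.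

The two barriers have the same kind of zero: the reactant at its lowest located minimum; at 1.0 kcal/mol or less a gap counts as too close to call; the numbers compared are electronic energies in the gas phase; both levels use one set of geometries, optimised at B3LYP-D3(BJ)/def2-SVP.

At B3LYP/def2-SVP the barrier is 32.2 kcal/mol for the propanoyl member and 33.6 kcal/mol for the methoxycarbonyl member, a gap of 1.4 kcal/mol with the propanoyl member as the lower.

At B3LYP-D3(BJ)/def2-SVP the calculation gives 31.9 kcal/mol for the propanoyl member and 33.2 kcal/mol for the methoxycarbonyl member, a gap of 1.3 kcal/mol with the propanoyl member as the lower.

The barriers move by -0.3 kcal/mol for the propanoyl member and by -0.4 kcal/mol for the methoxycarbonyl member between B3LYP/def2-SVP and B3LYP-D3(BJ)/def2-SVP; the gap between the two, counted as the methoxycarbonyl member's barrier less the propanoyl member's, changes from +1.4 kcal/mol to +1.3 kcal/mol, by 0.1 kcal/mol.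

Across 189 counted pairs of 157 reactions in this class, the sizes of the moves have these medians: 0.2 kcal/mol for a barrier, 0.1 kcal/mol for a gap; for eight of ten gaps the move is 0.3 kcal/mol or less; the order that is called at B3LYP/def2-SVP, in 73 pairs, stands at B3LYP-D3(BJ)/def2-SVP in 62, is turned round in none and is too close to call in 11; this pair is among those counted.

Where a further pair of the class comes in, the gap at B3LYP-D3(BJ)/def2-SVP is estimated as the gap at B3LYP/def2-SVP, plus or minus 0.3 kcal/mol in eight cases of ten; the barriers themselves move at least twice as far: 0.2 kcal/mol in the median against 0.1 kcal/mol; what is counted is what the change of level does to a pair's gap, not the error of either level.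

For this pair the gap's move is 0.1 kcal/mol: within the 0.3 kcal/mol that covers eight cases of ten; the propanoyl member has the lower barrier at B3LYP/def2-SVP and at B3LYP-D3(BJ)/def2-SVP alike: the order holds.

How often such an estimate holds was counted on some computed cases of the class; for further cases it may hold less often.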